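What bonds change in this step, and how high is its barrier when the calculation is done in two ways?

Start with the groups around the reacting atoms in the drawing: `C[Si](C)(C)O[CH2:5][C:8][N:1](C)C>>C[Si](C)(C)O/[CH:5]=[CH:8]/[N:1](C)C`. The step drawn here, read from left to right, is a 1,2-shift of hydrogen in a singlet carbene.

On the left, C8 carries two bonds and no hydrogen, one to N1 and one to C5. N1 bears two methyl groups, and this dimethylamino group is the one substituent on C8 besides C5. C5 is the neighbouring carbon. It bears two hydrogens, one of them called H5 here, and it also bears an oxygen. That oxygen links C5 to a silicon atom with three methyl groups, a trimethylsilyl group. No ring appears on either side of the drawing, and no atom carries a formal charge.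

Now follow H5. It starts on C5 and ends on C8, the atom directly bonded to C5, so H5-C5 breaks and H5-C8 forms. The unnamed hydrogen stays on C5. C5-C8, a single line on the left, rises to a double bond. N1-C8 is drawn as a single line on both sides. The carbon-oxygen bond at C5 and the bonds at silicon are drawn unchanged.

What is new in the product is the double bond between C5 and C8. C5 now bears one hydrogen and the oxygen, C8 bears the former H5 and N1, and the drawing puts the oxygen and N1 on opposite sides of that double bond.

On geometries from B3LYP-D3(BJ)/def2-SVP throughout: electronic energies in the gas phase, with barriers from the reactant at its lowest located minimum. This step's barrier is 25.8 kcal/mol at B3LYP/def2-SVP and 26.0 kcal/mol at B3LYP-D3(BJ)/def2-SVP: it moves by +0.2 kcal/mol. The class's own record, 117 steps computed alike: a median move of +0.3 kcal/mol, eight of ten from 0.0 kcal/mol to +1.3 kcal/mol: this step lies inside that span. Between B3LYP/def2-SVP and B3LYP-D3(BJ)/def2-SVP the class's median move is small, +0.3 kcal/mol: on a next step of this class computed alike it is the allowance that counts: 1.0 kcal/mol around the barrier at B3LYP/def2-SVP with the median added, as in eight of ten or more of these steps. For this step too the sum came within the allowance: 26.1 kcal/mol, 0.1 kcal/mol from its barrier at B3LYP-D3(BJ)/def2-SVP; without the median added the miss is 0.2 kcal/mol; this step is itself among the 117 steps counted.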